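At the reactant end of the path, before any bond has started to change, stands the left side of `COC(=O)[C@H]1C[N:2]([Si:7](C)(C)C)[C:3]1=[O:4]>>COC(=O)[C@H]1C[N:2]=[C:3]1[O:4][Si:7](C)(C)C`. The step drawn here, read from left to right, is a 1,3-shift of a silyl group from nitrogen to oxygen. The reactant is a β-lactam: a four-membered ring of one nitrogen and three carbons, with a carbonyl group in the ring beside the nitrogen. In the labels of the reaction, the ring nitrogen is N2, the carbonyl carbon is C3 and the carbonyl oxygen is O4. N2 has three neighbours: C3, the ring methylene carbon, and Si7, the silicon of a trimethylsilyl group. Si7 bears three methyl groups and keeps all of them through the step. Besides N2 and O4, C3 has one further neighbour, a ring carbon that carries one hydrogen and the methyl ester group. The ester group thus stands next to C3, one atom away from it. The carbon that carries it is bonded to C3 and to the ring methylene carbon, and it has no bond to N2.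

The right side of the reaction keeps the same ring atoms, and it is the silyl ether of the lactim. There N2 has two neighbours, C3 and the ring methylene carbon, while O4 joins C3 to Si7. Neither side bears a formal charge, and the ester-bearing carbon is drawn with the same configuration on both sides. Reading the two structures against each other gives the changes of the step. Si7-O4 forms and Si7-N2 breaks. N2-C3 rises to a double bond, and C3-O4 drops to a single bond. N2 and O4 are both bonded to C3, so the silyl group passes between two atoms attached to one carbon. The ring methylene carbon, the ester group and the methyl groups on Si7 stay as drawn. Among the reacting atoms, C3 is the one carbon, and the ester-bearing ring carbon is its substituent outside that set, while the ring methylene carbon is the corresponding substituent on N2.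

At B3LYP-D3(BJ)/def2-SVP in the gas phase: electronic energies, counted from the minimum at the reactant end of the path; a bond's progress is the share made of its change in Wiberg bond order between the path's two ends. 40.1 kcal/mol is the barrier, +13.3 kcal/mol the reaction energy. The saddle point has Si7-O4 at 2.12 Å (bond order 0.34) and Si7-N2 at 2.14 Å (bond order 0.41). There the two forming and breaking bonds have come 49% of their way on the mean; in its class, 46 steps computed alike, the median is 51% and eight of ten lie between 48% and 55%: this step lies at the lower edge of that span. Halved at the median of their reaction energies, +9.2 kcal/mol, these steps show a median of 49% at the saddle points of the less uphill half and of 53% in the other half: in this class the bonds have come less far at the saddle points of the less uphill steps; this step is of the more uphill half. Three classes, computed alike and ordered by their median reaction energies, each with that median and, behind it, the median of how far the bonds have come at its saddle points: 1,461 steps of the kind a 1,3-dipolar cycloaddition of a nitrile oxide to an alkene: -34.6 kcal/mol, 26%; 209 steps of the kind a four-electron ring opening of a 2H-oxete: -27.6 kcal/mol, 48%; this step's own class, 46 steps: +9.2 kcal/mol, 51%. At the more reliable ωB97M-V/def2-TZVP the median reaction energy for the 1,3-dipolar cycloaddition of a nitrile oxide to an alkene would be about -45 kcal/mol in place of -34.6 kcal/mol.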